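Notes on two reactions, cyclopropyl member: `[CH2:2]=[O+:9][O-:4].C1CC1[CH:8]=[CH2:6]>>C1CC1[C@H:8]1[O:4][O:9][CH2:2][CH2:6]1`; 4-(methylthio)phenyl member: `[CH2:2]=[O+:9][O-:4].CSc1ccc([CH:8]=[CH2:6])cc1>>CSc1ccc([C@H:8]2[O:4][O:9][CH2:2][CH2:6]2)cc1`.

Taken from left to right as drawn, each of the two reactions is a 1,3-dipolar cycloaddition of a carbonyl oxide to an alkene.

Same in both: the left-hand side is the carbonyl oxide, with C2 double-bonded to a positive O9 and O9 bonded to a negative O4, plus an alkene with a methylene end C6 and a substituted end C8. The right-hand side is one neutral molecule built around a saturated five-membered ring of three carbons and two neighbouring oxygens. Going round that ring from the carbon that carries the group: C8, O4, O9, C2, C6. Two bonds form, C2-C6 and O4-C8, in the cyclopropyl member and the 4-(methylthio)phenyl member alike. C2-O9 drops to a single bond, and C6-C8 drops to a single bond; the charges on O9 and O4 are gone. The one group that changes is the substituent on C8: a cyclopropyl ring in the cyclopropyl member, a 4-(methylthio)phenyl ring in the 4-(methylthio)phenyl member. On the left-hand side it sits on the alkene carbon C8, on the right-hand side on the ring carbon C8, now bonded to O4 as well, so on both sides it sits directly on an atom whose bonds change. In the 4-(methylthio)phenyl member, the methylthio group stands on the ring position opposite the carbon bonded to C8.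

Neither the kind of energy nor the level changes: each number is an electronic reaction energy at B3LYP-D3(BJ)/def2-SVP; a reaction energy is, for both members, the difference between the separate, relaxed molecules of the two sides, left-hand side subtracted from right-hand side; the structures of reactants and products were optimised once, in the gas phase, and both media use them; a difference of 1.0 kcal/mol or less is too close to call; above that, the lower reaction energy is the more negative or less positive one.

In the gas phase the reaction energy of the cyclopropyl member is -68.2 kcal/mol and that of the 4-(methylthio)phenyl member -65.5 kcal/mol; the difference comes to 2.7 kcal/mol, and the lower value belongs to the cyclopropyl member.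

The cyclopropyl member has a reaction energy of -66.0 kcal/mol in a conductor-like polarizable continuum model of toluene, the 4-(methylthio)phenyl member one of -63.0 kcal/mol; the two differ by 3.0 kcal/mol, with the cyclopropyl member the lower.

The difference, the 4-(methylthio)phenyl member's reaction energy less the cyclopropyl member's, is itself a reaction energy: that of a formal exchange, the 4-(methylthio)phenyl member's reaction run forwards and the cyclopropyl member's run backwards.

Between the gas phase and the conductor-like model of toluene the shifts in reaction energy are +2.2 kcal/mol for the cyclopropyl member, +2.5 kcal/mol for the 4-(methylthio)phenyl member; the difference between the two changes by 0.3 kcal/mol, from +2.7 kcal/mol to +3.0 kcal/mol.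

From 175 reactions of this class 196 pairs were formed and counted: a reaction energy shifts by 2.3 kcal/mol in the median, a difference by 0.3 kcal/mol (sizes only); eight in ten differences change by 0.6 kcal/mol at most; 136 pairs can be ranked in the gas phase, and in the conductor-like model of toluene the ranking is unchanged in 130, reversed in none and lost, as too close, in 6; this pair is one of the pairs counted for the class.

For a pair of the class that was not counted, the difference in the gas phase serves as the estimate in the conductor-like model of toluene, to within 0.6 kcal/mol eight times out of ten; of the 136 ranked pairs the ranking survives in 130; single reaction energies are shifted at least twice as much, 2.3 kcal/mol against 0.3 kcal/mol in the median; whether the continuum model is right in itself, these counts do not say.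

The rule, applied to this pair, misses by 0.3 kcal/mol, within the 0.6 kcal/mol allowed; the ranking is the same both times: the cyclopropyl member lies lower in the gas phase and in the conductor-like model of toluene.

How often such an estimate holds was counted on some computed cases of the class; for further cases it may hold less often.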